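Across `[CH:7]#[N+:5][CH2-:6].C[C:2]#[C:4]c1cccc(F)c1>>C[C:2]1=[C:4](c2cccc(F)c2)[CH2:6][N:5]=[CH:7]1` the bonds to be made are C7-C2 and C6-C4, and the bonds to be cut back from triple to double are C2-C4 and N5-C7.

As drawn, from left to right, this step is a 1,3-dipolar cycloaddition of a nitrile ylide to an alkyne.

The nitrile ylide `[CH:7]#[N+:5][CH2-:6]` is a chain of three heavy atoms: C7, N5 and C6. C7 bears one hydrogen and is joined to N5 by a triple bond as drawn. N5 bears no hydrogen and carries the formal positive charge. C6 is a methylene end, singly bonded to N5, and carries the formal negative charge. The two termini of this chain, C7 and C6, take up the new bonds, while N5 stands between them and gains no new partner.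

The alkyne `C[C:2]#[C:4]c1cccc(F)c1` has its triple bond between C2 and C4. C2 bears a methyl group. C4 bears a phenyl ring, and that ring carries one fluorine, meta to the ring carbon attached to C4. The two alkyne carbons differ, so the drawing has to say which terminus meets which. C7, the terminus with the hydrogen, is bonded to C2, the carbon with the methyl group. C6, the methylene end, is bonded to C4, the carbon with the phenyl ring. No bond to the methyl group, to the phenyl ring or to the fluorine changes as drawn.

The product `C[C:2]1=[C:4](c2cccc(F)c2)[CH2:6][N:5]=[CH:7]1` is a neutral five-membered ring of C2, C4, C6, N5 and C7, with one double bond between C2 and C4, another between N5 and C7, and C6 as the ring methylene.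

In this class two molecules meet at the saddle point; level, geometries and harmonic frequencies: B3LYP-D3(BJ)/def2-SVP, gas phase; both barriers count from the separated molecules. Added here is the change in zero-point energy, the energy that a molecule's vibrations keep even at absolute zero. A correction of +1.1 kcal/mol leads from 7.7 kcal/mol in electronic energy to 8.8 kcal/mol with zero-point energy. In the 31 reactions counted for this class the median correction is +0.7 kcal/mol, four in five from +0.4 kcal/mol to +1.1 kcal/mol. A margin of 0.4 kcal/mol around the electronic barrier plus 0.7 kcal/mol took in at least four in five of these reactions: keep it for a further reaction. 7.7 kcal/mol plus 0.7 kcal/mol makes 8.4 kcal/mol; computed: 8.8 kcal/mol; the gap, 0.4 kcal/mol, lies inside the margin.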